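Question: for the fragmentation `C[C@@H:4](O)[C@:8](N)(O)[C:9](=O)O>>C/[C:4](O)=[C:8](\N)O.O=[CH:9]O`, how high is the barrier, how long are the breaking bonds at the saddle point, and where on the path does the transition state lie?

The forecaster could see the drawn structures, the list of bonds that change, the level and the medium. It could see no energy, no length and no bond order. The reactant `C[C@@H:4](O)[C@:8](N)(O)[C:9](=O)O` carries a methyl group, a hydroxyl group and H4 on C4. Its neighbour C8 bears an amino group, a hydroxyl group and the carboxyl carbon C9. The products are the alkene `C/[C:4](O)=[C:8](\N)O` and formic acid, `O=[CH:9]O`. To get there, C4-H4 breaks and C8-C9 breaks, C9-H4 forms, and C8-C4 rises to a double bond. The reacting atoms H4, C4, C8 and C9 form a ring of four atoms at the transition state.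

The forecaster reasoned that a hydrogen passing between two carbons across such a small ring would pay a heavy price in energy. It thought that the hydroxyl group on C4 would make H4 hydridic, and that C9 would be a reasonable acceptor for it. The amino and hydroxyl groups were expected to support the emerging double bond. The forecaster judged this help to be a limited relief, so it expected the cost of the ring to set the barrier. The forecaster argued that two strong single bonds would be traded for one such bond and a pi bond, and that this balance would push the saddle point toward the product side. On the lengths, C8-C9 was expected to be strongly stretched at the saddle point. H4 was expected to sit roughly midway between its two carbons, with C4-H4 stretched only in part.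

Now the calculation, beginning with the geometry. The hydrogen starts from C4-H4 measuring 1.11 Å at the reactant end of the path, and the optimised saddle point has C4-H4 measuring 1.80 Å at the transition state. On this distance, the forecast of 1.38 Å for C4-H4 is 0.42 Å shorter than the calculated value. On the other side of the hydrogen, C9-H4 at the transition state, 1.26 Å, is shorter than C4-H4, 1.80 Å. The carbon-carbon bond to the carboxyl group comes next: the reactant minimum shows C8-C9 measuring 1.54 Å at the reactant end of the path, and the saddle point shows C8-C9 measuring 1.56 Å at the transition state. The forecast of 2.15 Å for C8-C9 is 0.59 Å longer than the calculated value.

Lengths alone leave open how far each bond has changed, and for that question the charges are IAO charges and the bond orders are of Wiberg's kind, in the IAO basis, at B3LYP-D3(BJ)/def2-SVP. By this count C4-H4 has covered 79% of the way to its product bond order at the transition state, and C9-H4 has covered 73% of the way to its product bond order. For the carbon-carbon bond, C8-C9 has covered 5% of the way to its product bond order. As to the sequence, along the path C4-H4 and C9-H4 change together, and along the path C8-C9 lags behind C4-H4. The charges tell where the electrons go while the hydrogen crosses. The carbon that gives it up goes from C4 with a charge of 0.11 e at the reactant end of the path to C4 with a charge of 0.36 e at the transition state. The carbon that receives it goes from C9 with a charge of 0.49 e at the reactant end of the path to C9 with a charge of 0.35 e at the transition state. Over the whole set, on average the three forming and breaking bonds stand at 52% of their change in bond order. Concerning the place of the saddle point on the path, the blind forecast that the transition state would be late does not hold: the transition state is central.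

What remains is the height of the climb. Here energies are given in electronic energy at M06-2X/def2-TZVP//B3LYP-D3(BJ)/def2-SVP in the gas phase, unless something else is named, and a barrier is counted from the minimum at the reactant end of the path. With the simplest of the three functionals the computation yields a 61.2 kcal/mol barrier in electronic energy above the minimum at the reactant end of the path at B3LYP-D3(BJ)/def2-SVP in the gas phase. A second functional returns a 65.0 kcal/mol barrier in electronic energy above the minimum at the reactant end of the path at ωB97M-V/def2-TZVP//B3LYP-D3(BJ)/def2-SVP in the gas phase. The reference value of this answer is a 67.3 kcal/mol barrier in electronic energy above the minimum at the reactant end of the path at M06-2X/def2-TZVP//B3LYP-D3(BJ)/def2-SVP in the gas phase. For the barrier, the blind forecast of 58.0 kcal/mol for the barrier in electronic energy above the minimum at the reactant end of the path at M06-2X/def2-TZVP//B3LYP-D3(BJ)/def2-SVP in the gas phase lies 9.3 kcal/mol under the calculated value.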